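In `[CH2:9]=[O+:3][O-:4].Fc1cc(F)cc(C[OH:2])c1>>Fc1cc(F)cc(C[O:2][CH2:9][O:3][OH:4])c1`, the groups at the reacting atoms can be read straight from the left side: C9 is a methylene carbon with a double bond to O3, and O2 is a hydroxyl oxygen carrying H2 and a benzylic methylene group. The step drawn here, read from left to right, is an addition of the O-H bond of a single water or alcohol molecule across a carbonyl oxide, computed in the gas phase. The carbonyl oxide consists of C9, O3 and O4 with the two hydrogens on C9, and it has no carbon substituent at all; O3 bears the formal positive charge and O4 the formal negative one. The alcohol is a benzyl alcohol whose ring carries two fluorine atoms, each meta to the ring carbon that holds the methylene group. The right side shows one molecule, a hydroperoxide in which the benzylic methylene group, O2, C9, O3, O4 and H2 make up one unbranched chain. C9-O2 forms, joining the carbon of the oxide to the alcohol oxygen, which is now an ether oxygen. O2-H2 breaks and O4-H2 forms, placing the hydrogen of the alcohol on the terminal oxygen of the former oxide. C9-O3 drops to a single bond, and the product as drawn carries no formal charge on O3 or O4. C9 now bears two oxygen atoms, O2 and O3. The class is one in which two molecules become one; everything here is at B3LYP-D3(BJ)/def2-SVP in the gas phase, the geometries and harmonic frequencies too; the two reaction energies told here are taken between the separate, relaxed molecules of the two sides, as the product side's energy less the reactant side's; free energies are for ideal gases at 298.15 K, each species at 1 atm. A correction of +15.7 kcal/mol leads from this step's reaction energy of -55.7 kcal/mol in electronic energy to -40.0 kcal/mol in free energy. The entropy term alone comes to +12.7 kcal/mol: the product is one molecule where two moved and turned freely, and that motion is now vibration; the rest of the correction, +3.0 kcal/mol, is zero-point energy and thermal enthalpy. Class aside, over 22,021 computed steps in which two molecules become one, none larger than 28 non-hydrogen atoms, the correction has a median of +18.1 kcal/mol, and four in five lie between +16.1 kcal/mol and +19.7 kcal/mol; so a step of no known class is estimated by its electronic reaction energy plus 18.1 kcal/mol, with 2.0 kcal/mol as the margin. The margin is too narrow for some kinds of joining, though, whose correction is only about 15 kcal/mol. Among 95 counted steps of this class the median correction is +15.4 kcal/mol; +13.6 kcal/mol to +16.6 kcal/mol holds four in five; this step's own correction lies inside that range. The reaction energy in free energy of a further step of this class is estimated by its electronic reaction energy plus 15.4 kcal/mol, the margin being 1.8 kcal/mol, as far as that range reaches from the median; neither margin says how accurate a reaction energy is at this level: each measures the spread of the correction. For this step the coarser estimate is -37.6 kcal/mol, the computed value -40.0 kcal/mol: 2.4 kcal/mol away, outside the coarser rule's margin of 2.0 kcal/mol. The class's rule yields -55.7 kcal/mol plus 15.4 kcal/mol, that is -40.3 kcal/mol, and leaves 0.3 kcal/mol to the computed -40.0 kcal/mol: inside the class's margin of 1.8 kcal/mol; on this step the class's rule is the closer of the two.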